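`C[S@@:1](=[O:2])[CH:7]1CCC(C(F)(F)F)(C(F)(F)F)C[CH2:8]1`

A methyl group and the oxygen O2 sit on sulfur S1, and S1 is bonded to the ring carbon C7. The neighbouring ring carbon C8 carries H8. The ring has six carbon atoms. Two trifluoromethyl groups share one ring carbon, two bonds from C8 and three from C7.

The reaction as drawn is `C[S@@:1](=[O:2])[CH:7]1CCC(C(F)(F)F)(C(F)(F)F)C[CH2:8]1>>C[S:1][OH:2].FC(F)(F)C1(C(F)(F)F)CC[CH:7]=[CH:8]C1`.

As drawn, from left to right, this step is a sulfoxide syn elimination.

Which bonds change? The H8-O2 bond forms. The H8-C8 bond breaks, and so does the C7-S1 bond. C8-C7 rises to a double bond, and S1-O2 drops to a single bond.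

What might the climb cost? The forecaster judged the step to be thermally accessible at moderate temperatures. It reasoned that the ring would constrain the alignment of O2 with H8. It expected that constraint to push the barrier slightly upward.

What might the products cost? The forecaster reasoned that fragmentation would be disfavoured in electronic energy. It expected the strong new bond between O2 and H8 to nearly compensate, and it concluded that the reaction should be slightly endothermic.

How high is the barrier, then? The level is ωB97M-V/def2-TZVP//B3LYP-D3(BJ)/def2-SVP in the gas phase, the energies are given in electronic energy and a barrier is counted from the reactant at its lowest located minimum, unless something else is named. The calculation arrives at a 35.7 kcal/mol barrier at ωB97M-V/def2-TZVP//B3LYP-D3(BJ)/def2-SVP in the gas phase, in electronic energy, above the reactant at its lowest located minimum. The blind forecast of 31.0 kcal/mol for the barrier in electronic energy above the reactant at its lowest located minimum at ωB97M-V/def2-TZVP//B3LYP-D3(BJ)/def2-SVP in the gas phase lies 4.7 kcal/mol under the calculated value.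

What does the kind of energy do to that figure? With zero-point energy included, the climb comes to a 31.5 kcal/mol barrier at ωB97M-V/def2-TZVP//B3LYP-D3(BJ)/def2-SVP in the gas phase, in electronic energy with zero-point energy, above the reactant at its lowest located minimum. Enthalpy gives a 31.6 kcal/mol barrier at ωB97M-V/def2-TZVP//B3LYP-D3(BJ)/def2-SVP in the gas phase, in enthalpy, above the reactant at its lowest located minimum. Free energy gives a 31.3 kcal/mol barrier at ωB97M-V/def2-TZVP//B3LYP-D3(BJ)/def2-SVP in the gas phase, in free energy (harmonic, 1 atm), above the reactant at its lowest located minimum.

The treatment of low modes after Grimme places each vibration's entropy between that of a harmonic oscillator and that of a free rotor, closer to the rotor the softer the vibration, while zero-point energy and enthalpy stay harmonic. This treatment gives a 31.2 kcal/mol barrier at ωB97M-V/def2-TZVP//B3LYP-D3(BJ)/def2-SVP in the gas phase, in free energy (low modes after Grimme, 1 atm), above the reactant at its lowest located minimum.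

The standard state comes next. The harmonic treatment gives a 31.3 kcal/mol barrier at ωB97M-V/def2-TZVP//B3LYP-D3(BJ)/def2-SVP in the gas phase, in free energy (harmonic, 1 M), above the reactant at its lowest located minimum. The low-mode treatment gives a 31.2 kcal/mol barrier at ωB97M-V/def2-TZVP//B3LYP-D3(BJ)/def2-SVP in the gas phase, in free energy (low modes after Grimme, 1 M), above the reactant at its lowest located minimum.

What does the level of theory do on unchanged structures? Keeping the structures of the saddle point and of the minima on both sides as B3LYP-D3(BJ)/def2-SVP gave them, the barrier in electronic energy above the reactant at its lowest located minimum in the gas phase is 24.7 kcal/mol at B3LYP-D3(BJ)/def2-SVP, 28.4 kcal/mol at B3LYP-D3(BJ)/6-31G(d), 30.6 kcal/mol at B3LYP-D3(BJ)/def2-TZVP, 34.2 kcal/mol at M06-2X/def2-TZVP and 35.7 kcal/mol at ωB97M-V/def2-TZVP. Taken one by one, going from B3LYP-D3(BJ)/def2-SVP to B3LYP-D3(BJ)/6-31G(d)//B3LYP-D3(BJ)/def2-SVP, in electronic energy in the gas phase, raises the barrier, counted from the reactant at its lowest located minimum, by 3.7 kcal/mol. Likewise, going from B3LYP-D3(BJ)/def2-SVP to B3LYP-D3(BJ)/def2-TZVP//B3LYP-D3(BJ)/def2-SVP, in electronic energy in the gas phase, raises the barrier, counted from the reactant at its lowest located minimum, by 5.9 kcal/mol. In the same way, going from B3LYP-D3(BJ)/def2-SVP to M06-2X/def2-TZVP//B3LYP-D3(BJ)/def2-SVP, in electronic energy in the gas phase, raises the barrier, counted from the reactant at its lowest located minimum, by 9.5 kcal/mol.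

Where does the step lead? The step shows a 10.2 kcal/mol reaction energy at ωB97M-V/def2-TZVP//B3LYP-D3(BJ)/def2-SVP in the gas phase, in electronic energy, between the minima at the two ends of the path. It also shows a 2.0 kcal/mol reaction energy at B3LYP-D3(BJ)/def2-SVP in the gas phase, in electronic energy, between the minima at the two ends of the path. The calculation adds a 16.6 kcal/mol reaction energy at ωB97M-V/def2-TZVP//B3LYP-D3(BJ)/def2-SVP in the gas phase, in electronic energy, between the separate, relaxed molecules of the two sides. The blind forecast of 8.0 kcal/mol for the reaction energy in electronic energy between the separate, relaxed molecules of the two sides at ωB97M-V/def2-TZVP//B3LYP-D3(BJ)/def2-SVP in the gas phase lies 8.6 kcal/mol under the calculated value.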